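Here is the step as drawn: `C1N([CH2:2][c:4]2ccccc2)C(c2ccccc2)=NC1.[O:5][N:7]1C(c2ccccc2C1=O)=O>>c1(ccccc1)C1=NCCN1[CH:2][c:4]1ccccc1.O=C1c2ccccc2C(=O)[N:7]1[OH:5]`. The forecaster had the structures, the changing bonds, the method and what was asked, but no number. The forecaster reasoned that the carbon-hydrogen bond at C2 should be weakened twice over. It expected the radical at C2 to spread into the phenyl ring through C4. It also expected help from the lone pair of the neighbouring ring nitrogen. It thought that lone pair was partly committed to the amidine carbon-nitrogen double bond, so the help should be smaller than for a simple amine. The forecaster judged that the oxygen-hydrogen bond of the hydroxy imide would be only moderately strong, since the parent radical should be stabilised and the imide should be electron-poor. It expected a mildly exothermic step overall.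

On the barrier, the forecaster argued that the electrophilic oxyl oxygen and the electron-rich carbon should allow polar charge transfer, which would lower the barrier further. It assumed that lining up the breaking bond with the phenyl ring and the lone pair would cost something. It expected the lost stretching zero-point energy at the transition state to bring the barrier down from its electronic value, and it thought entropy would add back little.

For the geometry, the forecaster reasoned that a hydrogen shared between carbon and oxygen should sit somewhat closer to oxygen, because the oxygen-hydrogen bond was intrinsically shorter. It reasoned that the mild exothermicity should shift the transition state a little earlier, and that this would limit the carbon-hydrogen stretch.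

The drawing shows a hydrogen atom transfer to the phthalimide N-oxyl radical.

Now to the calculation: barriers count from the complex of both partners, as gas-phase free energy (low modes treated after Grimme, 298 K, 1 atm). Geometries and energies rest on a neural network potential named OrbMol v2. The potential was built to copy ωB97M-V with def2-TZVPD. A small network taught on like steps at the potential's target DFT level adjusted the electronic energies and left the geometries unchanged.

The climb for this step comes out as a 15.0 kcal/mol barrier. The blind forecast of 11.0 kcal/mol for the barrier came out 4.0 kcal/mol too low. Then comes an energy change of -1.9 kcal/mol from start to end of the path, the products staying together as one complex. The barrier counts from a single conformer and arrangement of the partners, and a lower one is not ruled out.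

Now the structures, beginning with the bonds around the reacting centres. C2 is joined to the phenyl ring through C4. Across the step, the computation returns C4-C2 of length 1.51 Å at the start of the path, C4-C2 measuring 1.49 Å in the transition structure and C4-C2 measuring 1.41 Å at the path's product end. In the radical partner, O5 is bonded to the imide nitrogen N7. The same three pictures give N7-O5 measuring 1.25 Å in the path's first minimum, N7-O5 measuring 1.32 Å in the transition structure and N7-O5 measuring 1.36 Å at the product end.

In this step H2-O5 forms and C2-H2 breaks. On the oxygen side, the optimised structures have H2-O5 measuring 0.98 Å at the product end and H2-O5 measuring 1.34 Å at the transition state. The forecast of 1.23 Å for H2-O5 was 0.11 Å too short. On the carbon side, the optimised structures show a C2-H2 length of 1.10 Å at the path's start and C2-H2 measuring 1.25 Å at the saddle. The guess of 1.28 Å for C2-H2 lay 0.03 Å too long. A hydrogen bond that is not drawn joins the former H2 to a nitrogen (one bond from C2) at the end. The thermal terms were taken from the potential without the correction.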